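To the forecaster, the reactant `C=[C:9](N)[C:4](C)(C)[C-:5]=[NH2+:1]` was an aminocarbene in disguise. It reasoned that C5 would carry both a lone pair and an empty orbital, and that the lone pair of N1 would stabilise that centre strongly.

What has to happen can be read from the drawn structures. C5 is bonded to N1 and to the quaternary carbon C4, and C4 bears two methyl groups and the aminovinyl carbon C9. In the product `C=[C:9](N)[C:5]([NH2:1])=[C:4](C)C` C9 is attached to C5. The new bond is C5-C9, and C9-C4 breaks. C5-C4 rises to a double bond, and C5-N1 drops to a single bond. The step is thus a shift of the aminovinyl group from one carbon to its neighbour.

How high would the barrier be? The forecaster argued that a vinyl group should migrate readily, because its pi system could bridge the two carbons in a three-membered arrangement. It reasoned that the amino group on C9 would make the migrating group a better partner for the empty orbital on C5. Against this, the forecaster thought that the amino group on C5 would quench the electrophilic character of that centre, which should push the barrier up. The product was expected to lie well below the carbene in energy. Weighing these points, the forecaster guessed a barrier of middling height.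

What would the saddle point look like? The forecaster pictured C9 bridging C4 and C5, with both bonds to C9 stretched and the forming one expected to be the longer. It reasoned that the stabilised carbene would resist early bond formation while the release of energy would pull the other way, so the transition state should be central.

Now to the calculation, beginning with the geometry. Three of the four labelled atoms, C9, C4 and C5, form a ring at the transition state, and N1 stands outside it. For the new bond the optimised saddle point has C5-C9 measuring 1.72 Å at the transition state, on the way to C5-C9 measuring 1.49 Å at the product end of the path. The blind forecast of 2.02 Å for C5-C9 at the transition state came out 0.30 Å too long.

The next question is the bond that is given up. It starts with C9-C4 measuring 1.54 Å at the reactant end of the path, and the saddle point shows C9-C4 measuring 1.83 Å at the transition state. On this distance, the forecast of 1.88 Å for C9-C4 came out 0.05 Å too long, which counts as a hit.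

How far have the bonds come at that point? A convention is needed here: charges are IAO charges and bond orders are Wiberg bond orders in the IAO basis, at B3LYP-D3(BJ)/def2-SVP. The computed structure carries a bond order of 0.64 for C5-C9 at the transition state and a bond order of 0.51 for C9-C4. The two bonds that only change their order stand at a bond order of 1.24 for C5-N1 and a bond order of 1.27 for C5-C4. In terms of progress, C5-C9 has made 62% of its change in bond order, and C9-C4 has made 47% of its change in bond order. The two forming and breaking bonds have made 55% of their change in bond order on average. As to where the saddle point lies along the path, the blind forecast that the transition state would be central holds: the saddle point is central.

Do the charges on the carbon atoms move with the migration? The carbene carbon has a charge of -0.16 e on C5 at the reactant end of the path and a charge of -0.14 e on C5 at the transition state. The migrating carbon has a charge of 0.14 e on C9 at the reactant end of the path and a charge of 0.15 e on C9 at the transition state.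

Is there any stop on the way? According to the calculation, the path runs in one stage.

The energies remain, and they need their convention: barriers are counted from the minimum at the reactant end of the path; unless something else is named they are given in electronic energy, in the gas phase, at ωB97M-V/def2-TZVP//B3LYP-D3(BJ)/def2-SVP. Across the whole step the calculation finds a reaction energy of -32.5 kcal/mol in electronic energy between the minima at the two ends of the path at ωB97M-V/def2-TZVP//B3LYP-D3(BJ)/def2-SVP in the gas phase. The climb to the bridged saddle point is a barrier in electronic energy above the minimum at the reactant end of the path at ωB97M-V/def2-TZVP//B3LYP-D3(BJ)/def2-SVP in the gas phase that comes to 36.8 kcal/mol. The blind forecast of 27.0 kcal/mol for the barrier in electronic energy above the minimum at the reactant end of the path at ωB97M-V/def2-TZVP//B3LYP-D3(BJ)/def2-SVP in the gas phase came out 9.8 kcal/mol too low.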